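Which bonds have to be made and broken in `[CH3:5][OH:7].c1ccc(/[N:4]=[CH:9]/c2cccnc2)cc1>>[CH2:5]=[O:7].c1ccc([NH:4][CH2:9]c2cccnc2)cc1`?

As drawn, from left to right, this step is an uncatalysed transfer of two hydrogens from an alcohol to an imine.

Here is your answer: H5-C9 and H7-N4 form, while H5-C5 and O7-H7 break. Where does each hydrogen start? On the left you have two molecules. One is methanol, where H5 sits on C5 and H7 sits on O7. What is its partner? It is an imine, with a double bond between C9 and N4. Look at what surrounds that double bond. N4 carries a phenyl ring. C9 carries a hydrogen of its own and a pyridine ring, joined through a ring carbon that has one further ring carbon between it and the ring nitrogen. Now follow H5, which passes to C9, and H7, which passes to N4. What becomes of the methanol skeleton? C5-O7 rises to a double bond, and you are left with formaldehyde. And the imine? C9-N4 drops to a single bond, and you are left with an amine. In that amine, N4 bears the phenyl ring, the former H7 and C9. C9 is now a methylene carbon, standing between N4 and the pyridine ring.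

All barriers rest on electronic energies from B3LYP-D3(BJ)/def2-SVP; as its zero a barrier has the separated molecules; the structures are the gas-phase ones throughout, and a solvent model is laid on them in single-point calculations.

In the gas phase this step's barrier is 20.1 kcal/mol; in a conductor-like polarizable continuum model of toluene it is 21.1 kcal/mol; the shift with the change of medium is +1.0 kcal/mol.

Looking at all 167 counted steps of this class, the median of the shifts is +0.8 kcal/mol, and +0.4 kcal/mol to +1.1 kcal/mol is the span of eight in ten; this step, itself counted, lies within that span.

Turning to a further step of this class, its barrier in the gas phase plus 0.8 kcal/mol stands for the one in the conductor-like model of toluene, in most cases within 0.4 kcal/mol, the farthest that the span runs from its median; the margin is as wide as the shift scatters in the class and says nothing of a model's accuracy.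

On the present step 20.1 kcal/mol plus 0.8 kcal/mol comes out at 20.9 kcal/mol; computed in the conductor-like model of toluene, the barrier is 21.1 kcal/mol; the gap, 0.2 kcal/mol, lies inside the margin; with nothing added the gap would be 1.0 kcal/mol.

How often such an estimate holds was counted on some computed cases of the class; for further cases it may hold less often.

This step's gas-phase barrier is better taken from ωB97M-V/def2-TZVP, which on the same geometries gives 30.7 kcal/mol.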